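Start with the groups on the reacting atoms in `C[N+:5]([C-:4](c1ccccc1F)[CH:3]=[CH2:8])=[CH2:1]>>C[N:5]1[C:4](c2ccccc2F)=[CH:3][CH2:8][CH2:1]1`: N5 carries a methyl group, C4 carries an ortho-fluorophenyl ring, and C3 links C4 to the vinyl end at C8. As drawn, from left to right, this step is a 1,5-electrocyclisation of a C-vinyl azomethine ylide. On the left the molecule is an open chain. N5 bears a formal plus charge and is double-bonded to C1, a methylene end. C4 bears a formal minus charge and is single-bonded to both N5 and C3. C3 has one hydrogen and is double-bonded to C8, the other methylene end. On the right the molecule carries no formal charges and holds a five-membered ring with one nitrogen in it. C1-C8 is the new bond, and it closes the ring, which runs N5, C4, C3, C8, C1. C4-C3 rises to a double bond, so the ring double bond starts at the carbon on nitrogen, the one bearing the fluorophenyl group. N5-C1 drops to a single bond, and C3-C8 drops to a single bond. No pair of atoms bonded on the left comes apart on the right. N5 ends with three single bonds, to the methyl carbon, C4 and C1. A reaction energy is the difference between the reactant and the product, each at its lowest located minimum; all energies are electronic energies in the gas phase; the geometries come from B3LYP-D3(BJ)/def2-SVP and stay the same at both levels. This step's reaction energy reads -36.6 kcal/mol at B3LYP-D3(BJ)/def2-SVP and -44.7 kcal/mol at ωB97M-V/def2-TZVP; the shift is -8.1 kcal/mol. Within the class, over 124 counted steps, the same change of level shifts the reaction energy by -6.4 kcal/mol in the median, by -8.1 kcal/mol to -3.9 kcal/mol in eight of ten; this step is among those counted and lies at the lower end of that span. As to a further step of the class, its reaction energy at B3LYP-D3(BJ)/def2-SVP less 6.4 kcal/mol stands for the one at ωB97M-V/def2-TZVP, allowing 2.5 kcal/mol (how far the span above reaches from its median); what the margin covers is the shift's spread among the counted steps, not the error of either level. Worked on this step, -36.6 kcal/mol less 6.4 kcal/mol makes -43.0 kcal/mol, where ωB97M-V/def2-TZVP gives -44.7 kcal/mol; the difference, 1.7 kcal/mol, is inside the margin.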